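Let me read the molecule first. I start from `C[NH:9][CH2:5][CH:8]=[O:1]`. N9 carries a methyl group and H9. C5 is a methylene carbon between N9 and C8. C8 is the aldehyde carbon: it bears H8 and the doubly bonded O1. There is one hydrogen on the nitrogen and one on the carbonyl carbon, with C5 between those two atoms.

Two routes leave from this one structure. Path 1 is `C[NH:9][CH2:5][CH:8]=O>>C[N:9]=[CH2:5].O=[CH2:8]`. I commit to what that means. N9-H9 breaks, C8-H9 forms, and C5-C8 breaks. C5-N9 rises to a double bond. The products are the imine `C=NC` and `C=O`. The reacting atoms form a ring of four atoms.

Path 2 is `C[NH:9][CH2:5][CH:8]=[O:1]>>[O+:1]#[C-:8].C[N:9]=[CH2:5].[H][H]`. Here three bonds break: N9-H9, C8-H8 and C5-C8. One bond forms: H9-H8. C5-N9 again rises to a double bond, and C8-O1 rises to a triple bond. C8 and O1 leave as `[C-:8]#[O+:1]`, H8 and H9 leave as `[H][H]`, and the imine is the same one. Five of the six named atoms form a ring at the transition state, and a bond that changes lies outside it.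

I fix the fork in my mind. Both paths sever C5-C8 and both take H9 off N9. They part over where H9 goes: to C8 in path 1, to H8 in path 2.

The forecaster reasoned that path 1 would be essentially one hydrogen transfer coupled to one carbon-carbon cleavage. It reasoned that the tight array of four atoms would still make for a high barrier. The forecaster thought that path 2 would ask for more at once, with three other bonds breaking as the two hydrogens meet. It expected poor overlap along the forming link between H8 and H9. The forecaster expected that path 1 would have the lower barrier and that path 2 would lie clearly above it.

Barriers are counted from the minimum at the reactant end of the path; unless something else is named they are given in electronic energy, in the gas phase, at ωB97M-V/def2-TZVP//B3LYP-D3(BJ)/def2-SVP. The blind forecast that path 1 would have the lower barrier does not hold: the barrier in electronic energy above the minimum at the reactant end of the path at ωB97M-V/def2-TZVP//B3LYP-D3(BJ)/def2-SVP in the gas phase on path 1, 84.0 kcal/mol, is higher than that on path 2, 70.1 kcal/mol. As for the size of the gap, the blind forecast of 12.0 kcal/mol for the gap by which path 1 would lie below the other, both barriers taken in electronic energy above the minimum at the reactant end of the path at ωB97M-V/def2-TZVP//B3LYP-D3(BJ)/def2-SVP in the gas phase, came out 25.9 kcal/mol too large.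

Now I go inside the two transition states. The bond orders are of Wiberg's kind, in the IAO basis, at B3LYP-D3(BJ)/def2-SVP. I take path 1 and follow the travelling hydrogen. C8-H9 stands at 72% of its change in bond order at the transition state of path 1, and N9-H9 stands at 78% of its change in bond order. Next I check the carbon-carbon bond. C5-C8 stands at 22% of its change in bond order. One overall figure closes this path for me: the three forming and breaking bonds have made 57% of their change in bond order on average.

On to path 2, and I begin with the two hydrogens. H9-H8 stands at 48% of its change in bond order at the transition state of path 2, and N9-H9 stands at 56% of its change in bond order. Then I turn to the two bonds that C8 gives up. C8-H8 stands at 65% of its change in bond order, and C5-C8 stands at 63% of its change in bond order. Again I want one overall figure: the four forming and breaking bonds have made 58% of their change in bond order on average.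

Now I can set the two paths side by side. Path 2 is favoured over path 1, of the paths computed, and the barrier in electronic energy above the minimum at the reactant end of the path at ωB97M-V/def2-TZVP//B3LYP-D3(BJ)/def2-SVP in the gas phase of path 2 lies 13.9 kcal/mol below that of path 1.

What separates the two saddle points? I ask first how evenly the bonds move. The synchronicity at the transition state of path 1, 0.69, is smaller than that at the transition state of path 2, 0.93. I look inside path 1 next. At the transition state of path 1, C5-C8 is less advanced than C8-H9, and at the transition state of path 1, C5-C8 is less advanced than N9-H9. Inside path 2, C8-H8 is further along than H9-H8 at the transition state of path 2. Then I ask where each saddle point stands on its path. The transition state is central in both paths.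

Now the two ends of each path. The reaction energy in electronic energy between the minima at the two ends of the path at ωB97M-V/def2-TZVP//B3LYP-D3(BJ)/def2-SVP in the gas phase on path 2, 28.2 kcal/mol, is higher than that on path 1, 21.4 kcal/mol.

One check on the method remains. For the first route the calculation comes to a barrier on path 1 of 79.1 kcal/mol in electronic energy above the minimum at the reactant end of the path at B3LYP-D3(BJ)/def2-SVP in the gas phase. Beside it stands a barrier on path 2 of 65.7 kcal/mol in electronic energy above the minimum at the reactant end of the path at B3LYP-D3(BJ)/def2-SVP in the gas phase.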